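What has to happen to the bonds in `CO[C:3]([O:6][CH2:2][C:1](C(C)C)=[CH2:7])=[S:4]>>CO[C:3](=[O:6])[S:4][CH2:7][C:1](C(C)C)=[CH2:2]`, and how far apart do two kinds of calculation put its barrier?

S4-C7 has to be made and O6-C2 has to be broken. As drawn, from left to right, this step is a concerted [3,3] rearrangement of an O-allylic thiono compound to the S-allylic thiolo compound.

Start with the reactant. C3 carries a methoxy group, a double bond to S4 and a single bond to O6. O6 also holds the methylene carbon C2, which is joined to C1. C1 bears an isopropyl group and a double bond to the terminal methylene carbon C7. S4 and C7 are the two atoms that have to meet, at opposite ends of this chain. At the saddle point the reacting atoms S4, C3, O6, C2, C1 and C7 form a ring of six atoms, in the chair shape.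

In the product, S4-C7 is the new bond, and S4 now links C3 to the methylene carbon C7. C3-O6 rises to a double bond, which makes C3 a carbonyl carbon, and S4-C3 drops to a single bond. C2-C1 rises to a double bond, which leaves C2 as the terminal methylene, and C1-C7 drops to a single bond.

Counted from the reactant at its lowest located minimum: electronic energies, gas phase, geometries from B3LYP-D3(BJ)/def2-SVP throughout. At B3LYP-D3(BJ)/def2-SVP this step's barrier is 26.0 kcal/mol, at ωB97M-V/def2-TZVP 32.4 kcal/mol: a move by +6.4 kcal/mol. The class's own record, 201 steps computed alike: a median move of +5.1 kcal/mol, eight of ten from +4.1 kcal/mol to +5.8 kcal/mol: this step lies over the upper end of that span. Add the class's median to a barrier at B3LYP-D3(BJ)/def2-SVP: in eight of ten or more of these steps the sum lay within 1.0 kcal/mol of the barrier at ωB97M-V/def2-TZVP; on a next step of the class allow for as much. If nothing is added, this step's barrier at B3LYP-D3(BJ)/def2-SVP is 6.4 kcal/mol off the one at ωB97M-V/def2-TZVP; with the median added the sum reads 31.1 kcal/mol and misses by 1.3 kcal/mol: outside the allowance. None of the 201 steps counted is this step.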